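The forecaster could see two drawn structures, the list of bonds that change, and the method that was going to be used. It could see neither a geometry nor an energy. The reactant is `C#C/N=C(/C)OC`, an open chain in which a methoxy group and an ethynyl group hang on the two atoms of one carbon-nitrogen double bond. The product is `C=C1COC(C)=N1`, a five-membered ring that carries a methylene group outside the ring. With labels the whole step is `C/C(=N/[C:5]#[CH:8])O[CH3:7]>>CC1=N[C:5](=[CH2:8])[CH2:7]O1`.

What has to happen can be read off these drawings. C7 is the methoxy carbon and H7 is one of its hydrogens. C5 is the alkyne carbon on nitrogen and C8 is the terminal one. C7-H7 breaks. C7-C5 forms and closes the ring. C8-H7 forms, which puts the hydrogen on the exocyclic carbon.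

How high would the barrier be? The forecaster reasoned that the hydrogen on C7 has only the neighbouring oxygen to help it leave. It thought that the nitrogen would push electron density toward C8 and so make C8 a willing taker of H7, and that C5 would be left as the end which C7 attacks. Even so, it expected the cutting of such a carbon-hydrogen bond in one cycle with an alkyne to be costly. It also expected the tether between the two ends to bring the cost down somewhat.

Where on the path would the saddle point lie, and what would it look like? The forecaster argued that the release of energy should pull the hydrogen transfer toward the reactant side. It assumed that shifts of this family are evenly timed by nature, so it guessed a position in the middle. The breaking bond to hydrogen was expected to be stretched somewhat, and the forming bond to hydrogen was expected to be long still.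

The geometry comes first. In the optimised saddle point the reacting atoms H7, C7, C5 and C8 form a ring of four atoms. The optimised reactant has C7-H7 at 1.10 Å at the reactant end of the path, and the saddle point has C7-H7 at 1.56 Å at the transition state. The forecast of 1.35 Å for C7-H7 was 0.21 Å too short.

The hydrogen's new partner is the next thing to ask about. The same structure shows C8-H7 at 2.01 Å, against C8-H7 at 1.09 Å at the product end of the path. On this distance, the blind forecast of 1.50 Å for C8-H7 at the transition state was 0.51 Å too short.

The ring-closing contact completes the set of distances. The calculation places C7-C5 at 2.00 Å; the finished ring has C7-C5 at 1.52 Å at the product end of the path.

How far has each bond come? A convention is needed here: bond orders are Wiberg bond orders in the IAO basis and charges are IAO charges, at B3LYP-D3(BJ)/def2-SVP. By that count, C7-H7 stands at 77% of its change in bond order at the transition state, and C7-C5 stands at 43% of its change in bond order. For the bond to the terminal carbon, C8-H7 stands at 5% of its change in bond order. The alkyne bond itself has a C5-C8 bond order of 1.72. Over the whole set, the three forming and breaking bonds have made 42% of their change in bond order on average. As for the place of the saddle point on the path, the blind forecast that the transition state would be central holds: the saddle point is central.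

What is the course of the path around that point? The path runs in two stages through a single transition state, with no minimum between them. In sequence, along the path C8-H7 lags behind C7-H7, and along the path C8-H7 lags behind C7-C5.

The energies remain. For these, unless something else is named, an energy here is an electronic energy at ωB97M-V/def2-TZVP on geometries from B3LYP-D3(BJ)/def2-SVP in the gas phase, and a barrier is counted from the minimum at the reactant end of the path. Between its two ends the step has a reaction energy of -45.1 kcal/mol in electronic energy between the minima at the two ends of the path at ωB97M-V/def2-TZVP//B3LYP-D3(BJ)/def2-SVP in the gas phase. The climb to the four-membered saddle point comes out as a 74.3 kcal/mol barrier in electronic energy above the minimum at the reactant end of the path at ωB97M-V/def2-TZVP//B3LYP-D3(BJ)/def2-SVP in the gas phase. The blind forecast of 42.0 kcal/mol for the barrier in electronic energy above the minimum at the reactant end of the path at ωB97M-V/def2-TZVP//B3LYP-D3(BJ)/def2-SVP in the gas phase was 32.3 kcal/mol too low.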